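In `CSc1ccc([N:6]=[N+:8]=[N-:7])cc1.CO[C:4]#[CH:9]>>CO[c:4]1[n:6](-c2ccc(SC)cc2)[n:8][n:7][cH:9]1`, two bonds have to be made, N6-C4 and N7-C9, and none is drawn as breaking. The azide `CSc1ccc([N:6]=[N+:8]=[N-:7])cc1` supplies a chain of three nitrogens: N6 carries the phenyl ring, N8 stands in the middle, and N7 is the free end. As drawn, N8 bears a positive formal charge and N7 a negative one. The alkyne `[CH:9]#[C:4]OC` supplies the triple bond C4-C9, with the methoxy group on C4 and a hydrogen on C9. Each end of the nitrogen chain takes one end of the triple bond: N6 bonds to C4 and N7 bonds to C9. The product `CO[c:4]1[cH:9][n:7][n:8][n:6]1-c1ccc(SC)cc1` therefore holds a ring of five atoms, N6, N8, N7, C9 and C4, and neither formal charge remains. N6-N8, N8-N7 and C4-C9 all stay in that ring. The phenyl ring on N6 and the methoxy group on C4 end up on neighbouring ring atoms.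

Four azides make up the series, and the alkyne is the same in each. The same two bonds form throughout, and at the transition state of every member the reacting atoms form a ring of five atoms. What varies is the group on N6: 4-(methylthio)phenyl in `CSc1ccc([N:6]=[N+:8]=[N-:7])cc1`, 3-(trifluoromethyl)phenyl in `[N-:7]=[N+:8]=[N:6]c1cccc(C(F)(F)F)c1`, 3-methoxyphenyl in `COc1cccc([N:6]=[N+:8]=[N-:7])c1` and 4-methoxyphenyl in `COc1ccc([N:6]=[N+:8]=[N-:7])cc1`. In each case the substituent sits on the phenyl ring, outside the five reacting atoms, and the ring stands between it and N6. The members can be grouped in two ways. By place, the 4-(methylthio)phenyl and 4-methoxyphenyl members carry the substituent three ring bonds from the carbon bonded to N6, and the 3-(trifluoromethyl)phenyl and 3-methoxyphenyl members carry it two ring bonds from that carbon. By the atom attached to the phenyl ring, the substituent offers sulfur in the 4-(methylthio)phenyl member, oxygen in the two methoxy members and carbon in the 3-(trifluoromethyl)phenyl member. The two methoxy members thus differ in place alone.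

Three questions are open. How high is the barrier in each member? How does the reaction energy run across the same four? And how do N6-C4 and N7-C9 compare at each transition state?

The energies come from a single convention. Unless something else is named, an energy here is an electronic energy at ωB97M-V/def2-TZVP on geometries from B3LYP-D3(BJ)/def2-SVP in the gas phase and a barrier is counted from the separated molecules. The barriers can now be set side by side. In rising order of the barrier in electronic energy above the separated molecules at ωB97M-V/def2-TZVP//B3LYP-D3(BJ)/def2-SVP in the gas phase: the 3-(trifluoromethyl)phenyl member, 17.8 kcal/mol, and the 4-(methylthio)phenyl member, 18.3 kcal/mol, and the 4-methoxyphenyl member, 18.3 kcal/mol, and the 3-methoxyphenyl member, 18.5 kcal/mol, about the same. The four values stretch over a range of 0.7 kcal/mol between the lowest and the highest value of the barrier in electronic energy above the separated molecules at ωB97M-V/def2-TZVP//B3LYP-D3(BJ)/def2-SVP in the gas phase in the series.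

The next quantity belongs to the far end of the path, the product ring, and it is the reaction energy of the same four members. In rising order of the reaction energy in electronic energy between the separate, relaxed molecules of the two sides at ωB97M-V/def2-TZVP//B3LYP-D3(BJ)/def2-SVP in the gas phase: the 4-methoxyphenyl member, -78.5 kcal/mol, and the 4-(methylthio)phenyl member, -78.1 kcal/mol, and the 3-(trifluoromethyl)phenyl member, -77.9 kcal/mol, and the 3-methoxyphenyl member, -77.7 kcal/mol, about the same.

The third question turns to the saddle point, where each of the two new bonds has a length of its own. N6-C4 joins the nitrogen bearing the phenyl ring to the carbon bearing the methoxy group, and N7-C9 joins the free end of the chain to the carbon bearing hydrogen. Take the two members with the substituent three ring bonds from the carbon bonded to N6. N7-C9 at the transition state of the 4-methoxyphenyl member, 2.22 Å, is longer than N6-C4, 2.17 Å. The 4-(methylthio)phenyl member has lengths of 2.18 Å for N6-C4 and 2.21 Å for N7-C9 at the transition state of the 4-(methylthio)phenyl member. Now the two members with the substituent two ring bonds from that carbon. N6-C4 at the transition state of the 3-methoxyphenyl member, 2.18 Å, and N7-C9, 2.20 Å, are about the same. N6-C4 at the transition state of the 3-(trifluoromethyl)phenyl member, 2.20 Å, and N7-C9, 2.19 Å, are about the same.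

Lengths can be read beside bond orders. Bond orders are Wiberg bond orders in the IAO basis, at B3LYP-D3(BJ)/def2-SVP. N6-C4 and N7-C9 exist in the product and are absent from the separated molecules, which gives each new bond a scale from one end of the path to the other. How far along that scale does each stand at the saddle point? N6-C4 has covered 21% of the way to its product bond order at the transition state of the 4-methoxyphenyl member, and N7-C9 has covered 21% of the way to its product bond order. N7-C9 and N6-C4 are about equally far along at the transition state of the 4-methoxyphenyl member. N6-C4 has covered 21% of the way to its product bond order at the transition state of the 4-(methylthio)phenyl member, and N7-C9 has covered 21% of the way to its product bond order. In that azide, too, the calculation compares the two new bonds: at the transition state of the 4-(methylthio)phenyl member, N7-C9 and N6-C4 are about equally far along. N6-C4 has covered 21% of the way to its product bond order at the transition state of the 3-methoxyphenyl member, and N7-C9 has covered 22% of the way to its product bond order. At the transition state of the 3-methoxyphenyl member, N7-C9 and N6-C4 are about equally far along. N6-C4 has covered 20% of the way to its product bond order at the transition state of the 3-(trifluoromethyl)phenyl member, and N7-C9 has covered 22% of the way to its product bond order. N7-C9 and N6-C4 are about equally far along at the transition state of the 3-(trifluoromethyl)phenyl member. For the position of the saddle point along the path, the transition state is early in all four members.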